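Look at which groups sit on the reacting atoms in this step: `O=[c:4]1[o:1][c:3](-c2ccc(Oc3ccccc3)o2)[n:2][s:8]1>>O=[C:4]=[O:1].c1ccc(Oc2ccc([C:3]#[N+:2][S-:8])o2)cc1`. As drawn, from left to right, this step is a loss of carbon dioxide from a 1,3,4-oxathiazol-2-one to a nitrile sulfide.

What do you see on C3? A furan ring, attached through one of the two carbons beside the furan oxygen; the other carbon beside that oxygen carries a phenoxy group. And on C4? A carbonyl oxygen, outside the ring. You are looking at a five-membered ring that runs from C4 through O1, C3, N2 and S8 back to C4.

Which bonds are gone on the right-hand side? Two of them: C3-O1 breaks and S8-C4 breaks, and the ring is open. Which bonds are new? No bond joins two atoms that were apart on the left. What you find are changes of bond type. C4-O1 rises to a double bond. C3-N2, a double bond in the ring, is drawn as a triple bond on the right.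

What are the two molecules on the product side? One is carbon dioxide, `O=[C:4]=[O:1]`, in which C4 is doubly bonded to O1 and to the former carbonyl oxygen. The other is the nitrile sulfide, `[S-:8][N+:2]#[C:3]c1ccc(Oc2ccccc2)o1`, in which a chain of C3, N2 and S8 stands on the furan ring, with S8 at its end. What about formal charges? The reactant is drawn without any. The nitrile sulfide has a formal plus charge on N2 and a formal minus charge on S8.

The energies are electronic, in the gas phase; by reaction energy is meant the difference between the separate, relaxed molecules of the two sides; both levels are run on one set of geometries, from B3LYP-D3(BJ)/def2-SVP. For this step the calculation gives a reaction energy of 12.8 kcal/mol at B3LYP-D3(BJ)/def2-SVP and of 9.6 kcal/mol at B3LYP-D3(BJ)/def2-TZVP: a shift of -3.2 kcal/mol. In this class, with 261 steps counted, the median shift is -2.9 kcal/mol, with eight of ten between -3.2 kcal/mol and -2.2 kcal/mol; among those counted, this step lies at the lower end of that span. On a further step of the class, take 2.9 kcal/mol off its reaction energy at B3LYP-D3(BJ)/def2-SVP to estimate the one at B3LYP-D3(BJ)/def2-TZVP, give or take 0.7 kcal/mol, that span's farthest reach from its median; the margin tells how well the one level can stand in for the other in this class, not how accurate either is. On this step: 12.8 kcal/mol less 2.9 kcal/mol gives 9.9 kcal/mol; the calculation at B3LYP-D3(BJ)/def2-TZVP has 9.6 kcal/mol, a gap of 0.3 kcal/mol, inside the margin.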